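`C=C[C:7]#[N+:8][O-:1].CS[CH:6]=[CH2:2]`

Let us draw the ring in which everything happens: O1, N8, C7, C2, C6, five reacting atoms in a loop. Three of them come from `C=C[C:7]#[N+:8][O-:1]`, where C7 carries a vinyl group and is triply bonded to N8, which bears the formal positive charge, while O1 at the end bears the negative one. The other two come from `CS[CH:6]=[CH2:2]`, where C6 carries the methylthio group and C2 is the unsubstituted methylene end of the double bond. The product we are heading for is `C=C[C:7]1=[N:8][O:1][C@@H:6](SC)[CH2:2]1`.

Now we mark the bonds. C7-C2 forms, and O1-C6 forms, and these two close the ring. Inside the ring, C7-N8 drops to a double bond and C2-C6 drops to a single bond. The vinyl group on C7 and the methylthio group on C6 stay as drawn on both sides of the arrow.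

That leaves us with questions. Where on the way from reactants to product does the transition state lie? How high is it? And do the carbon-carbon bond and the carbon-oxygen bond close together, or one after the other?

Two conventions go on the corner of the board, and then we walk. For the energies: unless something else is named, an energy here is an electronic energy at B3LYP-D3(BJ)/def2-SVP in the gas phase, and a barrier is counted from the complex of the two partners. For the bonds: bond orders are Wiberg bond orders in the IAO basis and charges are IAO charges.

We start at the reactant end and look at the two gaps that have to close, the one between C7 and C2 and the one between O1 and C6. In the calculation, at 2% of the stretch of the path in which the bonds change the electronic energy at B3LYP-D3(BJ)/def2-SVP in the gas phase is 9.1 kcal/mol above the complex of the two partners, with C7-C2 at 2.55 Å (bond order 0.07), O1-C6 at 2.73 Å (0.05).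

Next we ask for the top of the profile. The transition state lies at 25% of the stretch of the path in which the bonds change. The height of that saddle point is a barrier in electronic energy above the complex of the two partners at B3LYP-D3(BJ)/def2-SVP in the gas phase that comes to 13.6 kcal/mol. A second functional on the same geometry yields a barrier in electronic energy above the complex of the two partners at ωB97M-V/def2-TZVP//B3LYP-D3(BJ)/def2-SVP in the gas phase that comes to 16.5 kcal/mol.

We walk on past the top and look again at the same two gaps, keeping an eye on the carbon end and the oxygen end separately. At 49% of the stretch of the path in which the bonds change the electronic energy at B3LYP-D3(BJ)/def2-SVP in the gas phase is 3.8 kcal/mol above the complex of the two partners, with C7-C2 at 1.81 Å (bond order 0.72), O1-C6 at 2.34 Å (0.36).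

What remains is the question of sequence. We have two new bonds on the board, one from carbon to carbon and one from oxygen to carbon, and we want to know how their closing is ordered over the whole walk. As for that sequence, along the path O1-C6 lags behind C7-C2.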